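The bond to watch forming and the bond to watch breaking both sit in this drawing: `[Pd+:5](<-[OH:1][B-:2]1([c:3]2ccc(F)cc2)OCCO1)(<-[P:6](C1CCCCC1)(C1CCCCC1)C1CCCCC1)[c:4]1cc(Sc2ccccc2)sc1S(=O)(N)=O>>[Pd:5]([c:4]1cc(Sc2ccccc2)sc1S(=O)(N)=O)(<-[OH:1][B:2]1OCCO1)(<-[P:6](C1CCCCC1)(C1CCCCC1)C1CCCCC1)[c:3]1ccc(F)cc1`. Pd5-C3 forms and C3-B2 breaks. What happens here is an aryl transfer from boron to palladium (a transmetalation).

Start with the metal. Pd5 carries tricyclohexylphosphine through P6. Through C4 the palladium holds a thiophene ring, our coupling partner. That ring carries a sulfonamide on the carbon beside C4 and a phenylthio group on the carbon on the far side of the ring sulfur. O1 is a hydroxyl oxygen that gives both its electrons to palladium while staying attached to boron.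

Now boron. B2 holds that hydroxyl, the oxygens of a glycol ring, and a para-fluorophenyl ring through C3, and that aryl ring is the group that moves. At the start C3 is bound to B2 and already reaches the fourth site on Pd5. The drawing puts a positive charge on palladium and a negative one on boron, and neither charge appears in the end form. There, palladium holds both aryl groups, and the boron fragment hangs on through O1 alone. The geometries and energies were obtained with OrbMol v2, a neural network potential.

The drawing leaves a few things open. How far has the aryl ring travelled at the transition state, and has boron let go of it by then? Does boron give up its four-bonded shape early or late? Does the phosphine hold on as the aryl ring arrives? Which groups face each other across the metal at the top? And what does the trip cost?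

Pd5-C3 is 2.14 Å in the transition state, against 2.34 Å in the form it leaves and 2.03 Å in the form it reaches. C3-B2 moves from 1.64 Å in the form it leaves to 1.98 Å at the transition state. The potential approximates ωB97M-V in def2-TZVPD. The sum of the three oxygen-boron-oxygen angles at B2 reads 342° at the saddle point, against 325° in the form it leaves and 360° in the form it reaches. In the form it leaves Pd5-P6 is 2.30 Å, at the saddle point 2.37 Å, in the form it reaches 2.45 Å. Pd5-C4 keeps the value 1.97 Å from start to end. In the form it leaves Pd5-O1 is 2.12 Å, at the transition state 2.17 Å. At the saddle point C3 stands opposite P6, and O1 opposite C4. The angle C4-Pd5-O1 moves from 168° through 165° at the saddle to 164°.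

Gas-phase electronic energy is meant, counted from the starting form, unless said otherwise. The step needs a climb of 8.9 kcal/mol in electronic energy to the saddle point and carries a barrier of 8.0 kcal/mol in free energy at 298 K, Grimme's treatment of low modes. The path was traced from a single starting conformer. Counted from the start, the final form is 4.6 kcal/mol lower in electronic energy. In free energy at 298 K, the end minus the start is -5.9 kcal/mol. Add to those figures 13.5 kcal/mol in electronic energy for the reverse step. No further arrangement of the groups round palladium was computed.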